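`C[C@:4]1(c2ccoc2)[CH2:2][C:5](=O)[O:9]1`

Everything that reacts in this molecule lies around one four-membered ring. C4 bears a methyl group and a furyl ring, and it is bonded to the ring oxygen O9 and to the methylene carbon C2. C2 is bonded to the carbonyl carbon C5, and C5 closes the ring through O9.

The reaction as drawn is `C[C@:4]1(c2ccoc2)[CH2:2][C:5](=O)[O:9]1>>C[C:4](c1ccoc1)=[CH2:2].O=[C:5]=[O:9]`. The step drawn here, read from left to right, is a loss of carbon dioxide from a beta-lactone ([2+2] cycloreversion to an alkene). Read from the drawing, C2-C5 and C4-O9 break, while C2-C4 rises to a double bond and O9-C5 rises to a double bond. One product is the alkene `C=C(C)c1ccoc1`, which keeps the furyl ring, and the other is carbon dioxide, `O=C=O`.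

The forecaster reasoned that positive charge would build at the tertiary carbon C4 as C4-O9 lengthened. It reasoned that the methyl group and the furyl ring would both stabilise that charge. The forecaster expected the furyl ring in particular to bring the barrier down. For the energy of the whole step, the forecaster reasoned that opening the four-membered ring would help. It reasoned that the strong carbon-oxygen double bonds of carbon dioxide and a conjugated alkene would help as well, and it expected a clearly downhill step in electronic energy.

The question now is how high the saddle point lies. Unless something else is named, an energy here is an electronic energy at ωB97M-V/def2-TZVP on geometries from B3LYP-D3(BJ)/def2-SVP in the gas phase, and a barrier is counted from the reactant at its lowest located minimum. The calculation finds a barrier in electronic energy above the reactant at its lowest located minimum at ωB97M-V/def2-TZVP//B3LYP-D3(BJ)/def2-SVP in the gas phase that comes to 34.9 kcal/mol. The blind forecast of 32.0 kcal/mol for the barrier in electronic energy above the reactant at its lowest located minimum at ωB97M-V/def2-TZVP//B3LYP-D3(BJ)/def2-SVP in the gas phase was 2.9 kcal/mol too low.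

The next figures all belong to that same saddle point, each quoted in another kind of energy. Zero-point energy is the vibrational energy that a molecule retains even in its lowest vibrational state. With that term included, the step has a barrier in electronic energy with zero-point energy above the reactant at its lowest located minimum at ωB97M-V/def2-TZVP//B3LYP-D3(BJ)/def2-SVP in the gas phase that comes to 32.6 kcal/mol. Thermal terms come next, and the enthalpy scale carries a barrier in enthalpy above the reactant at its lowest located minimum at ωB97M-V/def2-TZVP//B3LYP-D3(BJ)/def2-SVP in the gas phase that comes to 33.0 kcal/mol. Free energy in the harmonic treatment gives a barrier in free energy (harmonic, 1 atm) above the reactant at its lowest located minimum at ωB97M-V/def2-TZVP//B3LYP-D3(BJ)/def2-SVP in the gas phase that comes to 31.9 kcal/mol. Treating the low modes after Grimme brings a barrier in free energy (low modes after Grimme, 1 atm) above the reactant at its lowest located minimum at ωB97M-V/def2-TZVP//B3LYP-D3(BJ)/def2-SVP in the gas phase that comes to 32.1 kcal/mol. The standard state is the last choice on this scale. In the harmonic treatment, that change of state shows a barrier in free energy (harmonic, 1 M) above the reactant at its lowest located minimum at ωB97M-V/def2-TZVP//B3LYP-D3(BJ)/def2-SVP in the gas phase that comes to 31.9 kcal/mol. The low-mode treatment at that state shows a barrier in free energy (low modes after Grimme, 1 M) above the reactant at its lowest located minimum at ωB97M-V/def2-TZVP//B3LYP-D3(BJ)/def2-SVP in the gas phase that comes to 32.1 kcal/mol.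

What remains is where the step leads. The step closes with a -10.9 kcal/mol reaction energy in electronic energy between the minima at the two ends of the path at ωB97M-V/def2-TZVP//B3LYP-D3(BJ)/def2-SVP in the gas phase. The step also carries a -14.3 kcal/mol reaction energy in electronic energy between the minima at the two ends of the path at B3LYP-D3(BJ)/def2-SVP in the gas phase. The step finally has a -8.5 kcal/mol reaction energy in electronic energy between the separate, relaxed molecules of the two sides at ωB97M-V/def2-TZVP//B3LYP-D3(BJ)/def2-SVP in the gas phase. The blind forecast of -12.0 kcal/mol for the reaction energy in electronic energy between the separate, relaxed molecules of the two sides at ωB97M-V/def2-TZVP//B3LYP-D3(BJ)/def2-SVP in the gas phase was 3.5 kcal/mol too low.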